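The bonds to be made and broken are read from the labels of `O=[C:9]=[CH:4]/[CH:7]=[CH:2]\[CH:8]=[CH2:3]>>O=[C:9]1[CH2:3][CH:8]=[CH:2][CH:7]=[CH:4]1`. As drawn, from left to right, this step is a six-electron ring closure of a dienylketene to a cyclohexa-2,4-dienone.

The reactant is an open chain of six carbon atoms with an oxygen at one end. C9 carries that oxygen by a double bond and bears no hydrogen. C9 also shares a double bond with C4, and these two atoms make up the ketene unit. C4 bears one hydrogen and is joined by a single bond to C7. C7 and C2 share a double bond, drawn cis, with C4 and C8 on the same side of it. C2 is joined by a single bond to C8, and C8 shares a double bond with C3, the methylene end of the chain, which bears two hydrogens. C7-C2 and C8-C3 make up the diene part, and C7, C2 and C8 bear one hydrogen each. The molecule carries no substituent beyond these hydrogens and the oxygen.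

One bond forms: C9-C3, between the two ends of the carbon chain. No bond breaks. The other five bonds change order. C9-C4, C7-C2 and C8-C3 each drop to a single bond, while C4-C7 and C2-C8 each rise to a double bond. The carbon-oxygen double bond is the same on both sides of the arrow, and no hydrogen moves from one atom to another.

The product holds a ring of six carbon atoms, closed by the new C9-C3 bond. C9 is now a ring ketone carbon bonded to C4 and C3, C3 is a ring methylene with its two hydrogens, and the new double bonds are C4-C7 and C2-C8.

Both barriers count from the reactant at its lowest located minimum, at B3LYP-D3(BJ)/def2-SVP, with geometries and harmonic frequencies of that level, as an ideal gas at 298.15 K and 1 atm; in this class one molecule passes through the saddle point. Added here are the changes in zero-point energy and thermal enthalpy and the entropy term, which is minus the temperature times the change in entropy. 11.3 kcal/mol in electronic energy, 12.5 kcal/mol in free energy: a correction of +1.2 kcal/mol. The entropy term alone comes to +2.1 kcal/mol: a single molecule keeps its translation and nearly all its rotation on the way to the saddle point. 66 reactions of the class are counted: their median correction is +1.3 kcal/mol, and four of five run from +0.7 kcal/mol to +2.1 kcal/mol; here it lies inside that range. What to try on a further reaction of the class: add 1.3 kcal/mol, allow a margin of 0.8 kcal/mol; at least four cases in five stayed inside that. Here: 12.6 kcal/mol by the sum, 12.5 kcal/mol by the calculation: 0.1 kcal/mol apart, inside the margin.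

How often such an estimate holds was counted on some computed cases of the class; for further cases it may hold less often.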